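`[C-:6]#[O+:3].C[N:2](C)[C:8](=O)O`

C8 is the carbonyl carbon of a carbamic acid: it carries a doubly bonded oxygen and a hydroxyl group, and its third bond runs to N2, which bears two methyl groups. The other molecule is carbon monoxide, with C6 and O3 joined by a triple bond, a formal negative charge on C6 and a formal positive charge on O3: `[C-:6]#[O+:3].C[N:2](C)[C:8](=O)O>>C[N:2](C)[C:6](=[O:3])[C:8](=O)O`. What changes in this step is this: a carbon-carbon bond forms, a carbon-nitrogen bond forms, a carbon-nitrogen bond breaks and a carbon-oxygen triple bond becomes a double bond; the class of this step holds steps that start from two molecules, taken from a public data set and computed anew, that share one pattern of such changes with it. The sorting looks at the changing bonds and at which of them share an atom, at nothing beyond in the molecules; the members hold up to 10 non-hydrogen atoms. Four labelled atoms take part. The acid `C[N:2](C)[C:8](=O)O` holds N2 and C8 in one bond, and carbon monoxide `[C-:6]#[O+:3]` brings in C6 with O3. N2-C8 breaks, and it is the one bond lost in the step. C6-C8 forms and N2-C6 forms, so C6 ends up joined to both atoms that were bonded to each other in the acid. In the product `C[N:2](C)[C:6](=[O:3])[C:8](=O)O`, the new carbon-carbon bond links two carbonyl carbons. C6 now bears N2, C8 and a doubly bonded O3, and it is the carbon of a dimethylamide group. C8 now bears C6 in place of N2, and it is the carbon of a carboxylic acid group. Neither formal charge of carbon monoxide remains. On geometries from B3LYP-D3(BJ)/def2-SVP throughout: electronic energies in the gas phase, with barriers from the separated molecules. The barrier of this step: 59.9 kcal/mol at B3LYP/def2-SVP; 56.5 kcal/mol at B3LYP-D3(BJ)/def2-SVP; the move, -3.4 kcal/mol. The 68 steps of its class computed alike show -3.4 kcal/mol in the median for that change, eight of ten between -4.0 kcal/mol and -2.9 kcal/mol: this step lies inside that span. For a next step of this class computed alike, add the class's median to its barrier at B3LYP/def2-SVP and allow 0.6 kcal/mol either way for the barrier at B3LYP-D3(BJ)/def2-SVP: of the steps counted, eight of ten or more bear that out. Left as it stands, this step's 59.9 kcal/mol at B3LYP/def2-SVP lies 3.4 kcal/mol from its barrier at B3LYP-D3(BJ)/def2-SVP; once the median is added the distance is 0.0 kcal/mol (the sum: 56.5 kcal/mol): within the allowance. This step belongs to the 68 steps counted.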